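In `CO[C:7](=[S:1])[O:2][c:8]1ccc(-c2ccncc2)cc1>>CO[C:7]([S:1][c:8]1ccc(-c2ccncc2)cc1)=[O:2]`, the left side has C7 bearing three groups: a methoxy group, S1 by a double bond, and O2 by a single bond. The step drawn here, read from left to right, is a 1,3 shift of an aryl group from oxygen to sulfur in O-aryl thiono compounds. S1 is a terminal atom in the reactant, with C7 as its one neighbour. O2 has two neighbours, C7 and C8, and is the link between the thiocarbonyl carbon and the aryl group. C8 is a carbon of a six-membered benzene ring; its two ring neighbours each carry a hydrogen and no other substituent. Across the ring, para to C8, sits a pyridine ring, joined through the carbon para to its own nitrogen, which gives two six-membered rings linked by one single bond. Both species are neutral and have the same formula, with no formal charge on any atom. C8-O2 breaks and C8-S1 forms in the same step. At C7, C7-S1 drops to a single bond and O2-C7 rises to a double bond. The product, `CO[C:7](=[O:2])[S:1][c:8]1ccc(-c2ccncc2)cc1`, is new in these ways: S1 now bears C7 and C8 and links a carbonyl carbon to the ring, O2 is a terminal carbonyl oxygen, and C8 bears sulfur in place of oxygen. The geometries come from B3LYP-D3(BJ)/def2-SVP; the barriers, electronic energies in the gas phase, count from the reactant at its lowest located minimum. The barrier of this step: 47.1 kcal/mol at M06-2X/def2-TZVP; 44.8 kcal/mol at ωB97M-V/def2-TZVP; the move, -2.3 kcal/mol. In its class the 253 steps computed alike have a median move of -2.6 kcal/mol; eight of ten of those steps lie between -2.8 kcal/mol and -2.4 kcal/mol: this step lies over the upper end of that span. What carries over to a next step computed alike is the barrier at M06-2X/def2-TZVP plus the class's median, with an allowance of 0.2 kcal/mol, as an estimate of the barrier at ωB97M-V/def2-TZVP: in eight of ten cases or more a counted step stayed within the allowance. If nothing is added, this step's barrier at M06-2X/def2-TZVP is 2.3 kcal/mol off the one at ωB97M-V/def2-TZVP; adding the median gives 44.5 kcal/mol and leaves 0.3 kcal/mol: outside the allowance. This step is itself among the 253 steps counted.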